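On seeing `CN[C:1](=O)[CH2:6][OH:8]` and its two fragments, `CN[CH:1]=O` and `[CH2:6]=[O:8]`, the forecaster thought at once of the ring. O8 is bonded to C6 and C6 to C1, so a hydrogen that passes from O8 to C1 closes a ring of four atoms with them. The forecaster reasoned that a hydrogen transfer across four centres would be poorly aligned, and it reasoned that the electrons of the oxygen-hydrogen bond could not reach the amide carbon efficiently. The forecaster argued that donation from the amide nitrogen should make the carbonyl carbon a weaker acceptor for the incoming hydrogen. It thought that the hydroxyl group should supply the push that turns the methylene carbon into a carbonyl carbon. From these thoughts the forecaster inferred its value for the barrier. On geometry, the forecaster pictured a carbon-carbon bond that would be strongly stretched but still present, and a new carbon-hydrogen bond that should be longer than a normal one yet engaged. The forecaster pictured the hydrogen roughly midway between oxygen and carbon, and it concluded that the transition state would be neither early nor late but central.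

What has to be known to test any of this? To begin with, whether the stationary point is a genuine saddle point of this reaction. The optimised structure has a single imaginary frequency of 1990i cm-1. Which motion does that mode carry? In it, C1-H8 makes up 53% of the stretching of the three forming and breaking bonds in the imaginary mode, and O8-H8 makes up 47% of the stretching of the three forming and breaking bonds in the imaginary mode. For the carbon-carbon bond, C1-C6 makes up 1% of the stretching of the three forming and breaking bonds in the imaginary mode.

Next, how long are the bonds of the ring? The starting values are needed for scale: the minimum shows C1-C6 at 1.53 Å at the reactant end of the path and O8-H8 at 0.97 Å. At the saddle point the calculation finds C1-C6 at 1.98 Å at the transition state. On that distance, the forecast of 2.05 Å for C1-C6 is 0.07 Å longer than the calculated value and counts as a hit. The bond to the migrating hydrogen comes out as C1-H8 at 1.49 Å. The forecast of 1.45 Å for C1-H8 is 0.04 Å shorter than the calculated value and counts as a hit. The hydrogen's other contact is O8-H8 at 1.37 Å.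

Lengths alone do not tell how far each bond has changed, and that needs a definition: the bond orders are of Wiberg's kind, in the IAO basis and the charges are IAO charges, at B3LYP-D3(BJ)/def2-SVP. By this measure, C1-H8 has covered 22% of the way to its product bond order at the transition state. For the hydroxyl bond, O8-H8 has covered 76% of the way to its product bond order, and for the carbon-carbon bond, C1-C6 has covered 60% of the way to its product bond order. Over the set, the three forming and breaking bonds have made 53% of their change in bond order on average. As to where the saddle point lies on the path, the blind forecast that the transition state would be central holds: the saddle point is central.

Does charge move with the hydrogen? The atom carries 0.34 e on H8 at the reactant end of the path and 0.36 e on H8 at the transition state. Its oxygen has -0.53 e on O8 at the reactant end of the path and -0.63 e on O8 at the transition state.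

What remains is the height, and a height needs a convention: energies are given in electronic energy at ωB97M-V/def2-TZVP//B3LYP-D3(BJ)/def2-SVP in the gas phase, unless something else is named, and a barrier is counted from the minimum at the reactant end of the path. How does the fragmentation stand between its end points? The computed answer is a 19.5 kcal/mol reaction energy in electronic energy between the minima at the two ends of the path at ωB97M-V/def2-TZVP//B3LYP-D3(BJ)/def2-SVP in the gas phase. Does the climb depend on the functional? One check yields a 99.2 kcal/mol barrier in electronic energy above the minimum at the reactant end of the path at M06-2X/def2-TZVP//B3LYP-D3(BJ)/def2-SVP in the gas phase. The reference value is a 98.8 kcal/mol barrier in electronic energy above the minimum at the reactant end of the path at ωB97M-V/def2-TZVP//B3LYP-D3(BJ)/def2-SVP in the gas phase. Set against it, the blind forecast of 66.0 kcal/mol for the barrier in electronic energy above the minimum at the reactant end of the path at ωB97M-V/def2-TZVP//B3LYP-D3(BJ)/def2-SVP in the gas phase lies 32.8 kcal/mol under the calculated value.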